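`N#CC/C=[C:5]1\[CH2:3][C:7](=O)[O:1]1`

What happens to C3-C5 and C7-O1 in `N#CC/C=[C:5]1\[CH2:3][C:7](=O)[O:1]1>>N#CCC=[C:5]=[O:1].O=[C:7]=[CH2:3]`, and what barrier does this step have?

The step drawn here, read from left to right, is a [2+2] cycloreversion of a 4-alkylidene beta-lactone to two ketenes.

The bonds to break are C3-C5 and C7-O1, two in all. Neither product needs a new bond between atoms that are apart in the reactant. The two bonds that change order join atoms already bonded to each other: C3 to C7, and O1 to C5.

Now the reactant, `N#CC/C=[C:5]1\[CH2:3][C:7](=O)[O:1]1`. It is one molecule with one four-membered ring, and going round that ring the atoms are O1, C5, C3 and C7. O1 is the ring oxygen, bonded to C5 and C7 and bearing nothing else. C3 is a methylene group between C5 and C7, with two hydrogens. C7 is the carbonyl carbon of the lactone: besides C3 and O1, it has a double bond to an oxygen outside the ring. C5 is the alkylidene carbon: besides O1 and C3, it has a double bond to a carbon outside the ring, and that carbon bears one hydrogen and a methylene group ending in the cyano group. The side chain stands at C5 alone. No atom in any of the three structures carries a formal charge.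

Breaking the two bonds opens the ring and gives two molecules. In `N#CCC=[C:5]=[O:1]`, O1-C5 rises to a double bond, and C5 now bears two double bonds, one to O1 and one to the side-chain carbon. In `[CH2:3]=[C:7]=O`, C3-C7 rises to a double bond, and C7 now bears two double bonds, while C3 is a methylene end with two hydrogens.

On geometries from B3LYP-D3(BJ)/def2-SVP throughout: electronic energies in the gas phase, with barriers from the reactant at its lowest located minimum. The barrier of this step: 48.2 kcal/mol at B3LYP-D3(BJ)/def2-SVP; 48.6 kcal/mol at ωB97M-V/def2-TZVP; the move, +0.4 kcal/mol. The 55 steps of its class computed alike show +2.0 kcal/mol in the median for that change, eight of ten between +0.8 kcal/mol and +3.6 kcal/mol: this step lies under the lower end of that span. The barrier at B3LYP-D3(BJ)/def2-SVP with the class's median added came within 1.6 kcal/mol of the barrier at ωB97M-V/def2-TZVP in eight of ten or more of these steps: allow for as much on a next step of the class. This step's own sum, 50.2 kcal/mol, misses its barrier at ωB97M-V/def2-TZVP by 1.6 kcal/mol: within the allowance; the allowance is the longer of the span's two sides, so a step beyond the span's nearer end can still lie within the allowance; taken as it is, the barrier at B3LYP-D3(BJ)/def2-SVP misses that at ωB97M-V/def2-TZVP by 0.4 kcal/mol; this step is one of the 55 steps counted.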